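What could the forecaster see? It saw the structures, the bonds that change, the level, the medium and what was asked, and it saw no number of the calculation. So any barrier or length it named had to come from the drawing alone.

The step as drawn is `CC[N:7]1[C:9](=[O:1])[C:10](=[O:2])[CH:4]=[C:3]1c1ccccc1>>CC/[N:7]=[C:3](\c1ccccc1)[CH:4]=[C:10]=[O:2].[C-:9]#[O+:1]`. The step drawn here, read from left to right, is a loss of carbon monoxide from a pyrrole-2,3-dione to an imidoylketene.

The reactant is a five-membered ring. N7 carries the ethyl group and C3 the phenyl group, C4 carries a hydrogen and is doubly bonded to C3, and C9 and C10 each bear a carbonyl oxygen, O1 and O2. Two bonds break, N7-C9 and C9-C10, so C9 leaves with O1 as carbon monoxide. N7, C3, C4 and C10 remain as an open chain with O2 at its end. In that chain N7-C3 rises to a double bond, C10-C4 rises to a double bond and C4-C3 drops to a single bond, while in the carbon monoxide C9-O1 rises to a triple bond.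

What has to be known next is how each breaking bond responds. The forecaster reasoned that C9-C10 joined two carbonyl carbons and was weakened by both oxygens. The forecaster thought N7-C9 would be the stronger bond, with the lone pair of N7 donating into C9-O1. It expected only a moderate stretch in N7-C9 and a large one in C9-C10. The forecaster reasoned that a strong carbon-carbon bond and an amide-type bond would both have to give way while the new double bonds were only partly formed, and it inferred a barrier from that. It argued that a ring opening uphill in electronic energy would pull the transition state toward the product side. It thought the moderately stretched N7-C9 would keep that state from being truly late. It concluded that the transition state would be central.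

How high, then, is the saddle point? To fix the terms, unless something else is named, an energy here is an electronic energy at ωB97X-D/def2-SVP on geometries from B3LYP-D3(BJ)/def2-SVP in the gas phase, and a barrier is counted from the reactant at its lowest located minimum. The calculation gives a 52.0 kcal/mol barrier in electronic energy above the reactant at its lowest located minimum at ωB97X-D/def2-SVP//B3LYP-D3(BJ)/def2-SVP in the gas phase. The blind forecast of 34.0 kcal/mol for the barrier in electronic energy above the reactant at its lowest located minimum at ωB97X-D/def2-SVP//B3LYP-D3(BJ)/def2-SVP in the gas phase was 18.0 kcal/mol too low.

And the products? For them the computed figure is a reaction energy in electronic energy between the separate, relaxed molecules of the two sides at ωB97X-D/def2-SVP//B3LYP-D3(BJ)/def2-SVP in the gas phase that comes to 44.4 kcal/mol. How many stages lie between the two ends? The path runs in one stage.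

What happens to the nitrogen-carbon bond on the way up? The path starts with N7-C9 at 1.40 Å at the reactant end of the path and reaches N7-C9 at 2.09 Å at the transition state. The forecast of 1.62 Å for N7-C9 was 0.47 Å too short.

The carbon-carbon bond needs the same check. It runs from C9-C10 at 1.57 Å at the reactant end of the path to C9-C10 at 2.29 Å at the transition state. The forecast of 2.05 Å for C9-C10 was 0.24 Å too short.

Distances leave one thing open: how much of each bond remains at that point? For this question, by bond order is meant the Wiberg bond order in the IAO basis, by charge the IAO charge, at B3LYP-D3(BJ)/def2-SVP. The optimised saddle point has an N7-C9 bond order of 0.33 at the transition state and a C9-C10 bond order of 0.23.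

What of the chain that remains? Its bonds show an N7-C3 bond order of 1.67, a C10-C4 bond order of 1.52 and a C4-C3 bond order of 1.14. The two carbonyl bonds come to a C9-O1 bond order of 2.32 and a C10-O2 bond order of 2.00.

Where does the charge go? The departing carbon links C9 with a charge of 0.37 e at the reactant end of the path with C9 with a charge of 0.17 e at the transition state. Its neighbour in the chain links C10 with a charge of 0.30 e at the reactant end of the path with C10 with a charge of 0.44 e at the transition state.

One question is left: how far along the path does the saddle point stand? N7-C9 has made 73% of its change in bond order, and C9-C10 has made 74% of its change in bond order. Put as one figure, the two breaking bonds have made 73% of their change in bond order on average. The blind forecast that the transition state would be central does not hold: the transition state is late. With the geometries unchanged, a better level, ωB97M-V/def2-TZVP, gives this step a barrier of 44.1 kcal/mol and a reaction energy of +31.4 kcal/mol.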